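`Fc1ccc([C:2]#[N+:4][CH2-:5])cc1.COC(=O)C[C:3]#[CH:8]>>COC(=O)C[C:3]1=[CH:8][C:2](c2ccc(F)cc2)=[N:4][CH2:5]1`

`[CH:2]#[N+:4][CH2-:5].COC(=O)C[C:3]#[CH:8]>>COC(=O)C[C:3]1=[CH:8][CH:2]=[N:4][CH2:5]1`

Taken from left to right as drawn, each of the two reactions is a 1,3-dipolar cycloaddition of a nitrile ylide to an alkyne.

Single change between the two structures: the 4-fluorophenyl member has a 4-fluorophenyl group on C2, and the hydrogen member has a hydrogen there. Nothing else in the drawings differs.

Left-hand side, for both: two separate molecules. One is the nitrile ylide. N4 sits between C2 and C5 and carries a formal positive charge, C5 is a methylene end with a formal negative charge, and the carbon-nitrogen triple bond runs from N4 to C2. The other is the alkyne: C8 is its terminal carbon, with one hydrogen, and C3 is the inner alkyne carbon, which carries a methylene leading to a methyl ester.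

Right-hand side, for both: one neutral molecule with a five-membered ring that holds one nitrogen. Going round it: C2, C8, C3, C5, N4.

What the right-hand side has that the left has not: C2-C8 forms and C5-C3 forms. No bond breaks as drawn. C8-C3, a triple bond on the left, is a double bond on the right, and the carbon-nitrogen triple bond is a double bond in the ring. The formal charges on N4 and C5 are gone.

The changed group sits directly on C2 on both sides, an atom that gains a new bond. On the left, C2 is the ylide's triple-bonded carbon. On the right, it is the ring carbon joined to C8 and double-bonded to nitrogen. In the 4-fluorophenyl member the group is attached through one of its ring carbons, with the fluorine para to that carbon.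

Which member has the lower, that is the more negative, reaction energy is said only for differences above 1.0 kcal/mol; only the medium changes; the reaction energies stay electronic and at B3LYP-D3(BJ)/def2-SVP; right-hand side less left-hand side, taken between the separate, relaxed molecules of the two sides: that is either member's reaction energy; structures are not part of the comparison: reactants and products are the gas-phase ones in both media.

For the reaction energy in the gas phase the calculation returns -95.9 kcal/mol for the 4-fluorophenyl member and -95.0 kcal/mol for the hydrogen member; neither is named as the lower, since 0.9 kcal/mol is too close to call.

Taken in a conductor-like polarizable continuum model of acetonitrile, the reaction energy is -94.0 kcal/mol in the 4-fluorophenyl member's case and -92.8 kcal/mol in the hydrogen member's; the 4-fluorophenyl member's reaction energy is the lower of the two, by 1.2 kcal/mol.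

On paper, the hydrogen member's reaction forwards and the 4-fluorophenyl member's backwards add up to an exchange, whose energy is the hydrogen member's reaction energy less the 4-fluorophenyl member's.

From the gas phase to the conductor-like model of acetonitrile, +1.9 kcal/mol is the shift of the 4-fluorophenyl member's reaction energy and +2.2 kcal/mol that of the hydrogen member's; the difference was +0.9 kcal/mol and becomes +1.2 kcal/mol: a change of 0.3 kcal/mol.

From 305 reactions of this class 330 pairs were formed and counted: the median sizes are 1.0 kcal/mol for the shift of a reaction energy and 0.3 kcal/mol for the change of a difference; in eight pairs out of ten the change stays at 0.6 kcal/mol or less; a lower member is named in the gas phase in 193 pairs; in the conductor-like model of acetonitrile that member stays lower in 177, gives way in none, and the call is too close in 16; this pair is one of the pairs counted for the class.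

On a further pair from this class, no correction is applied: the difference in the gas phase is taken over in the conductor-like model of acetonitrile, and eight times out of ten that misses by 0.6 kcal/mol or less; in 177 of the 193 ranked pairs the lower member stays the same; single reaction energies are shifted at least twice as much, 1.0 kcal/mol against 0.3 kcal/mol in the median; whether the continuum model is right in itself, these counts do not say.

The rule, applied to this pair, misses by 0.3 kcal/mol, within the 0.6 kcal/mol allowed; the call is too close in the gas phase; in the conductor-like model of acetonitrile the lower reaction energy belongs to the 4-fluorophenyl member.

How often such an estimate holds was counted on some computed cases of the class; for further cases it may hold less often.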